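The forecaster could see the drawn structures, the two bonds marked to change, and what was asked. It could see no computed number. The drawing comes first: `C1C(CCC1)NC(C[C@H](NC(=O)c1c(=O)c2c(n(c1)CC#C)n[c:9]([Cl:4])c(c2)F)c1ccccc1)=O.c1c[n-:8]cc1>>c1[n:8](-[c:9]2c(cc3c(n(CC#C)cc(C(N[C@H](c4ccccc4)CC(NC4CCCC4)=O)=O)c3=O)n2)F)ccc1.[Cl-:4]`. C9-N8 forms and C9-Cl4 breaks. The step is an attack of an anionic nucleophile at an aromatic carbon that carries a halogen.

What can be argued from drawings alone, and how much of it deserves trust? Three things have to be known: how high the barrier is, and how long each of the two changing bonds is at the saddle point. The forecaster reasoned that C9 should be strongly activated by the neighbouring ring nitrogen and by the fluorine on the next carbon. It reasoned that the ring carbonyl and the carboxamide would draw further charge out of the ring system. It judged the pyrrolide a moderate nucleophile, since its charge should be spread over its own ring. It expected the forming of C9-N8 to be the hard part, and it expected chloride to leave easily. The forecaster pictured C9-N8 at the saddle as formed but beyond a normal single bond, and it pictured C9-Cl4 as stretched beyond its ground value. For the barrier, it thought the activated ring should keep the intrinsic height low. It assumed that anion and substrate would be bound to each other, and it expected part of that binding to be given up in reaching C9. That loss and the stabilized nucleophile should raise the barrier somewhat.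

So how high is it? Any answer needs its convention: counting starts at the two partners' complex, in gas-phase electronic energy. Geometries and energies come from a neural network potential, OrbMol v2. The calculation finds a 1.4 kcal/mol barrier, and the blind forecast of 11.0 kcal/mol for the barrier ended up 9.6 kcal/mol too high. The step as a whole carries a reaction energy of -35.8 kcal/mol between the path's two minima, with the products together as one complex. The start is one located arrangement of the partners, in one conformer, which need not be the lowest.

Next come the two bonds, and the terms for describing them: the charges and the Wiberg bond orders are those of GFN2-xTB. What is the length of the new bond? The computed structure has C9-N8 measuring 2.26 Å in the transition state, and the forecast of 1.88 Å for C9-N8 proved 0.38 Å too short. For comparison, the product has C9-N8 at 1.39 Å at the path's end.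

How much bonding do the two bonds carry at the transition state? The answer is C9-N8 with a bond order of 0.26 at the saddle, beside C9-Cl4 with a bond order of 0.97. And what has happened to the charge between the partners? Here the pyrrolide has given up electron density at the transition state, and the substrate has taken up electron density at the transition state.

One length remains to be checked, and it needs a reference. That reference is C9-Cl4 measuring 1.72 Å at the reactant end. Beside it stands C9-Cl4 measuring 1.74 Å in the transition state, and the guess of 2.02 Å for C9-Cl4 turned out 0.28 Å too long. The potential approximates ωB97M-V with def2-TZVPD. A fit to DFT on similar steps lowered the energy of the saddle point by three tenths of a kcal/mol.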